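In `C/[CH:7]=[CH:9]/[CH2:8][SiH:1](C)C>>C[C@@H:7]([CH:9]=[CH2:8])[SiH:1](C)C` the bonds to make and break both sit at silicon: Si1-C7 forms and Si1-C8 breaks. Nothing else leaves or joins that silicon. Si1 carries two methyl groups and one hydrogen on the left of the arrow, and it carries the same three on the right. The rest of the change lies in the three-carbon chain that silicon travels along. On the left, C8 is a methylene carbon holding Si1, C9 is the middle carbon, and C7 is the other alkene carbon, which bears the methyl group. The double bond between C7 and C9 is drawn trans, with the methyl group and C8 on opposite sides of it. On the right, C8 is the end of a vinyl group, and C7 holds silicon, the methyl group, a hydrogen and C9. Those are four different partners, so C7 is a stereocentre as drawn. The valences have to balance: C8-C9 rises to a double bond and C9-C7 drops to a single bond. Count it up at the bench chemist's level: one carbon-silicon bond is lost and one is made, and one carbon-carbon double bond is lost and one is made. Reactant and product are therefore isomers, both allylsilanes, with one molecule going in, one coming out and no partner to help. Silicon has to get from one end of the chain to the other, past C9, and it has no bond to C9 on either side of the arrow. How high is the pass for that trip?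

No structure was relaxed in a solvent: each number there rests on single points at the gas-phase geometries and is set against the gas phase; energies are electronic, at B3LYP-D3(BJ)/def2-SVP, the barrier counted from the minimum at the reactant end of the path; 0.5 kcal/mol or less counts as about the same. For silicon's trip from C8 to C7 the calculation finds a barrier of 51.2 kcal/mol in the gas phase. C9 stays bonded to both C7 and C8 on each side of the arrow. In the conductor-like model acetonitrile lowers the barrier by 0.7 kcal/mol and toluene lowers it by 0.4 kcal/mol: the second counts as about the same as in the gas phase. The methyl group stays on C7 throughout the step. In SMD acetonitrile lowers the barrier by 0.6 kcal/mol and toluene leaves it unchanged to the tenth of a kcal/mol: the second counts as about the same as in the gas phase. The conductor-like model and SMD lie within 0.5 kcal/mol of each other in the barrier, for each solvent. The charges are IAO charges. The labelled atoms as drawn are Si1, the silicon; C7, the carbon with the methyl group; C9, the middle carbon; and C8, the methylene carbon; at them Si1-C7 forms, Si1-C8 breaks, C8-C9 rises to a double bond and C9-C7 drops to a single bond. At the transition state the labelled atoms bear 0.19 e more charge, signs aside, than at the reactant end of the path. In every 100 steps computed alike whose labelled atoms bear over 0.10 e more charge, signs aside, at the transition state, acetonitrile in the conductor-like model lowers the barrier in 62, raises it in 17 and leaves it about the same in 21: this step belongs to the 62 with the lower barrier; in SMD acetonitrile lowers this step's barrier.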